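`O=[C:4]([N:6]=[N+:2]=[N-:9])[c:1]1ccccc1Cl>>[N:9]#[N:2].O=[C:4]=[N:6][c:1]1ccccc1Cl`

`O=[C:4]([N:6]=[N+:2]=[N-:9])[c:1]1cccc(F)c1>>[N:9]#[N:2].O=[C:4]=[N:6][c:1]1cccc(F)c1`

As drawn, from left to right, either reaction is a Curtius rearrangement.

The group on C4 is the single change between the two structures: a 2-chlorophenyl ring in the 2-chlorophenyl member, a 3-fluorophenyl ring in the 3-fluorophenyl member. Each reactant is an acyl azide: the ring is joined through its carbon C1 to the carbonyl carbon C4, and C4 also bears the carbonyl oxygen and the azide chain of N6, N2 and N9. In both reactions C1-N6 forms, while C1-C4 and N6-N2 break. C4-N6 rises to a double bond. The changed group is attached through C1, an atom that gains one bond and loses another. In the 2-chlorophenyl member the chlorine stands on the ring carbon next to C1; in the 3-fluorophenyl member one ring carbon lies between C1 and the ring carbon that bears the fluorine. Neither halogen sits on an atom that gains or loses a bond. The products are molecular nitrogen, with N2 and N9 joined by a triple bond, and an aryl isocyanate in which N6 carries the ring at C1: 2-chlorophenyl isocyanate in one reaction, 3-fluorophenyl isocyanate in the other.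

Both kinds of energy rest on the geometries computed at B3LYP-D3(BJ)/def2-SVP, and the harmonic frequencies are computed there too; the level B3LYP-D3(BJ)/def2-SVP and the gas phase apply to every barrier here; two barriers that lie 1.0 kcal/mol or less apart count as too close to call; the two barriers have the same kind of zero: the reactant at its lowest located minimum; for the free energies every molecule counts as an ideal gas at 1 atm and 298.15 K. In electronic energy the calculation gives 36.3 kcal/mol for the 2-chlorophenyl member and 41.1 kcal/mol for the 3-fluorophenyl member: the two lie 4.8 kcal/mol apart, and the 2-chlorophenyl member has the lower barrier. In free energy one finds a barrier of 32.7 kcal/mol for the 2-chlorophenyl member and of 36.2 kcal/mol for the 3-fluorophenyl member, a gap of 3.5 kcal/mol with the 2-chlorophenyl member as the lower. With the change of the kind of energy the 2-chlorophenyl member's barrier moves by -3.6 kcal/mol and the 3-fluorophenyl member's by -4.9 kcal/mol; the gap between the two, counted as the 3-fluorophenyl member's barrier less the 2-chlorophenyl member's, changes from +4.8 kcal/mol to +3.5 kcal/mol, by 1.3 kcal/mol. With 297 pairs of 203 reactions of this class counted, barriers move by 3.7 kcal/mol in the median, gaps by 0.4 kcal/mol, each taken without its sign; in eight of ten pairs the gap moves by 0.6 kcal/mol at most; counted over the 146 pairs whose gap is called in electronic energy: the same order in free energy in 126, the other order in none, too close to call in 20; this pair is among those counted. For a further pair of this class, the gap in electronic energy stands for the gap in free energy, give or take 0.6 kcal/mol in eight cases of ten; a barrier by itself moves by 3.7 kcal/mol in the median, at least twice as far as a gap (0.4 kcal/mol); what is counted is what the change of the kind of energy does to a pair's gap, not the error of the harmonic treatment. This pair's own move of the gap, 1.3 kcal/mol, lies beyond the 0.6 kcal/mol that covers eight cases of ten; the 2-chlorophenyl member has the lower barrier in electronic energy and in free energy alike: the order holds.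

How often such an estimate holds was counted on some computed cases of the class; for further cases it may hold less often.

B3LYP-D3(BJ)/def2-SVP puts the electronic barriers too high: on the same geometries ωB97M-V/def2-TZVP gives 27.0 kcal/mol for the 2-chlorophenyl member and 31.9 kcal/mol for the 3-fluorophenyl member.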